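Groups at the reacting atoms, read off `C[C:6](C)=[N+:2](C(F)(F)F)[BH3-:8]>>C[CH:6](C)[N:2](C(F)(F)F)[BH2:8]`: C6 carries two methyl groups and a double bond to N2, N2 also bears a trifluoromethyl group and B8, and B8 bears three hydrogens, one of them H8.

The step drawn here, read from left to right, is a hydride shift from boron to carbon in the Lewis adduct of a borane and an imine. The step starts from the Lewis adduct of the borane and the imine, and the B-N bond stays; the saddle point and the path are computed here for that adduct alone, in the gas phase.

The reactant is a neutral molecule with two formal charges, positive on N2 and negative on B8. H8 passes from B8 to C6: the H8-C6 bond forms and the B8-H8 bond breaks. C6-N2 drops to a single bond. In the product, C6 bears the former H8 beside its two methyl groups, an isopropyl group on N2. N2 has three single bonds, to C6, to B8 and to the trifluoromethyl carbon. B8 ends with three neighbours, two hydrogens and N2, and neither B8 nor N2 bears a formal charge.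

The structures are the gas-phase ones throughout, and a solvent model is laid on them in single-point calculations; barriers are heights above the reactant at its lowest located minimum; the barriers told here are electronic energies, all at B3LYP-D3(BJ)/def2-SVP. For this step the calculation gives a barrier of 17.0 kcal/mol in the gas phase and of 18.3 kcal/mol in a conductor-like polarizable continuum model of toluene; that makes a shift of +1.3 kcal/mol. Across the 108 steps counted in this class, this change of medium moves the barrier by +1.4 kcal/mol in the median; +1.0 kcal/mol to +1.8 kcal/mol covers eight of ten steps; this step is one of the counted; it lies within that span. Should a further step of the class come up, the barrier in the gas phase plus 1.4 kcal/mol serves as the estimate of the one in the conductor-like model of toluene, in most cases within 0.4 kcal/mol (so far does the span reach from its median); no error of a continuum model is in that margin, only the spread of the shift. For the step at hand, 17.0 kcal/mol plus 1.4 kcal/mol gives 18.4 kcal/mol, and the calculation in the conductor-like model of toluene has 18.3 kcal/mol, a distance of 0.1 kcal/mol, inside the margin; had nothing been added, 1.3 kcal/mol would lie between the two.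

How often such an estimate holds was counted on some computed cases of the class; for further cases it may hold less often.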